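A: Read the bonds off `COc1ccccc1[C-:3]([CH:1]=[CH2:9])[N+:8]#[C:2]C>>COc1ccccc1[C:3]1=[CH:1][CH2:9][C:2](C)=[N:8]1`: C2-C9 forms, and nothing breaks outright.

B: What else changes in the drawing?

A: C3-C1 rises to a double bond and C1-C9 drops to a single bond. C2-N8 is triple on the left and double on the right. The product is drawn with a five-membered ring, and the formal charges of the left side are gone. The step drawn here, read from left to right, is a 1,5-electrocyclisation of a C-vinyl nitrile ylide.

B: Then the questions are plain. How high is the saddle point above the reactant? Which number do we call the barrier, once the kind of energy changes? And how far does that number move with the functional, and with a continuum solvent?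

A: Start from the bare number. What follows is electronic energy at ωB97M-V/def2-TZVP on geometries from B3LYP-D3(BJ)/def2-SVP in the gas phase wherever nothing else is named, with each barrier counted from the reactant at its lowest located minimum. The step has a barrier of 9.0 kcal/mol in electronic energy above the reactant at its lowest located minimum at ωB97M-V/def2-TZVP//B3LYP-D3(BJ)/def2-SVP in the gas phase.

B: Put the zero-point energy on top of that.

A: Then the step shows a barrier of 8.7 kcal/mol in electronic energy with zero-point energy above the reactant at its lowest located minimum at ωB97M-V/def2-TZVP//B3LYP-D3(BJ)/def2-SVP in the gas phase.

B: Thermal terms next, as enthalpy.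

A: Here the step stands at a barrier of 8.0 kcal/mol in enthalpy above the reactant at its lowest located minimum at ωB97M-V/def2-TZVP//B3LYP-D3(BJ)/def2-SVP in the gas phase.

B: And free energy, with every low mode kept harmonic?

A: That brings a barrier of 9.7 kcal/mol in free energy (harmonic, 1 atm) above the reactant at its lowest located minimum at ωB97M-V/def2-TZVP//B3LYP-D3(BJ)/def2-SVP in the gas phase.

B: With the low modes treated after Grimme?

A: Then we have a barrier of 9.3 kcal/mol in free energy (low modes after Grimme, 1 atm) above the reactant at its lowest located minimum at ωB97M-V/def2-TZVP//B3LYP-D3(BJ)/def2-SVP in the gas phase.

B: What is a standard state doing in all this?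

A: The standard state of a dissolved species is the fixed concentration to which its free energy is referred. On that footing the harmonic treatment gives a barrier of 9.7 kcal/mol in free energy (harmonic, 1 M) above the reactant at its lowest located minimum at ωB97M-V/def2-TZVP//B3LYP-D3(BJ)/def2-SVP in the gas phase. The Grimme treatment gives a barrier of 9.3 kcal/mol in free energy (low modes after Grimme, 1 M) above the reactant at its lowest located minimum at ωB97M-V/def2-TZVP//B3LYP-D3(BJ)/def2-SVP in the gas phase.

B: Now keep the geometries and vary the functional and the basis.

A: Keeping the structures of the saddle point and of the minima on both sides as B3LYP-D3(BJ)/def2-SVP gave them, the barrier in electronic energy above the reactant at its lowest located minimum in the gas phase is 11.1 kcal/mol at B3LYP-D3(BJ)/def2-SVP, 10.2 kcal/mol at PBE0-D3(BJ)/def2-SVP, 11.3 kcal/mol at ωB97X-D/def2-SVP, 10.7 kcal/mol at ωB97X-D/def2-TZVP and 9.0 kcal/mol at ωB97M-V/def2-TZVP.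

B: And each one against the level of the geometries?

A: Taking them in turn, set against B3LYP-D3(BJ)/def2-SVP, PBE0-D3(BJ)/def2-SVP//B3LYP-D3(BJ)/def2-SVP moves the barrier, counted from the reactant at its lowest located minimum, by 0.9 kcal/mol, which counts as about the same, both in electronic energy in the gas phase. Next, set against B3LYP-D3(BJ)/def2-SVP, ωB97X-D/def2-SVP//B3LYP-D3(BJ)/def2-SVP moves the barrier, counted from the reactant at its lowest located minimum, by 0.2 kcal/mol, which counts as about the same, both in electronic energy in the gas phase. Finally, set against B3LYP-D3(BJ)/def2-SVP, ωB97X-D/def2-TZVP//B3LYP-D3(BJ)/def2-SVP moves the barrier, counted from the reactant at its lowest located minimum, by 0.4 kcal/mol, which counts as about the same, both in electronic energy in the gas phase.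

B: What happens once a continuum surrounds the molecule?

A: Four cases cover it. Going from the gas phase to a conductor-like polarizable continuum model of acetonitrile at B3LYP-D3(BJ)/def2-SVP, in electronic energy, moves the barrier, counted from the reactant at its lowest located minimum, by 0.4 kcal/mol, which counts as about the same. In the second case, going from the gas phase to the SMD (solvation model based on density) continuum model of acetonitrile at B3LYP-D3(BJ)/def2-SVP, in electronic energy, moves the barrier, counted from the reactant at its lowest located minimum, by 0.4 kcal/mol, which counts as about the same. In the third, going from the gas phase to a conductor-like polarizable continuum model of toluene at B3LYP-D3(BJ)/def2-SVP, in electronic energy, moves the barrier, counted from the reactant at its lowest located minimum, by 0.2 kcal/mol, which counts as about the same. In the fourth, going from the gas phase to the SMD (solvation model based on density) continuum model of toluene at B3LYP-D3(BJ)/def2-SVP, in electronic energy, moves the barrier, counted from the reactant at its lowest located minimum, by 0.1 kcal/mol, which counts as about the same.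

B: Where does the step lead?

A: The step shows a reaction energy of -45.1 kcal/mol in electronic energy between the minima at the two ends of the path at B3LYP-D3(BJ)/def2-SVP in the gas phase. The path ends with a reaction energy of -53.4 kcal/mol in electronic energy between the minima at the two ends of the path at ωB97M-V/def2-TZVP//B3LYP-D3(BJ)/def2-SVP in the gas phase.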